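We begin with what the forecaster could see, and we put the same thing on the board: the drawn reaction `COc1ccc([C:4]#[N+:2][CH2-:6])cc1.CC(=O)[C:5]#[CH:8]>>COc1ccc([C:4]2=[N:2][CH2:6][CH:8]=[C:5]2C(C)=O)cc1`, together with the list of bonds that change, the level and the medium. What it could not see is any number from the calculation: no energy, no length, no bond order. So let us first read the drawing the way it had to be read.

As drawn, from left to right, this step is a 1,3-dipolar cycloaddition of a nitrile ylide to an alkyne.

Partner A is `[CH2-:6][N+:2]#[C:4]c1ccc(OC)cc1`, which bears N2, C4 and C6, and partner B is `[CH:8]#[C:5]C(C)=O`, which bears C5 and C8.

On the left, N2 sits between C4 and C6. C4 carries the methoxyphenyl group, and C6 is a methylene end. In the second molecule, C5 carries the acetyl group and C8 carries the terminal hydrogen. Two bonds form, C4-C5 and C6-C8. The drawn product has a five-membered ring. In that ring, C4 is doubly bonded to N2, and the ring keeps a double bond between the two alkyne carbons.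

Now the reasoning from the drawing alone. The forecaster reasoned that no bond breaks in this step. It reasoned that the step should be strongly exothermic, and that the saddle point should therefore sit early on the path. The forecaster judged C6 to be the nucleophilic end of the dipole, which is probably a mistake: in a nitrile ylide of this kind that end is usually the nitrile carbon, C4. It reasoned that conjugation with the acetyl group would leave C8 with the lowest electron density. The forecaster expected C6-C8 to be the shorter of the two forming bonds, and it expected both to stay stretched relative to the product. The height of the barrier came from a further argument. The forecaster reasoned that a dipole high in energy and a small frontier orbital gap should keep the barrier down, and that conjugation with the aryl group should temper the reactivity of the dipole a little.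

With that on the board, we turn to the calculation and take the forming bonds one at a time, beginning with the contact at C8. For this bond the calculation has C6-C8 at 1.50 Å at the product end of the path, and it has C6-C8 at 2.35 Å at the transition state. The forecast of 2.20 Å for C6-C8 was 0.15 Å too short, which counts as a hit.

Over at the acetyl-bearing carbon, the corresponding pair is C4-C5 at 1.49 Å at the product end of the path and C4-C5 at 2.67 Å at the transition state. The forecast of 2.55 Å for C4-C5 was 0.12 Å too short, which counts as a hit.

Lengths are one yardstick, and we want a second one. For that we fix our terms: charges are IAO charges and bond orders are Wiberg bond orders in the IAO basis, at B3LYP-D3(BJ)/def2-SVP. In these terms the calculation has a bond order of 0.25 for C6-C8 at the transition state and a bond order of 0.11 for C4-C5. On the bonds present from the start, we read a bond order of 2.60 for C5-C8 and a bond order of 1.43 for C6-N2. Written as progress, C6-C8 has made 22% of its change in bond order, and C4-C5 has made 9% of its change in bond order. On average the two forming bonds stand at 16% of their change in bond order. The blind forecast that the transition state would be early holds: the saddle point is early. As for the course of the path itself, the path runs in one stage, and along the path C6-C8 changes before C4-C5.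

We turn to the orbitals and the energies. What follows is electronic energy at ωB97M-V/def2-TZVP on geometries from B3LYP-D3(BJ)/def2-SVP in the gas phase wherever nothing else is named, with each barrier counted from the separated molecules. Let us write the frontier levels side by side. The calculation places the HOMO of partner A at -5.3 eV at B3LYP-D3(BJ)/def2-SVP and the LUMO of partner A at -1.2 eV at B3LYP-D3(BJ)/def2-SVP. Alongside them we write the HOMO of partner B at -7.4 eV at B3LYP-D3(BJ)/def2-SVP and the LUMO of partner B at -1.8 eV at B3LYP-D3(BJ)/def2-SVP. The gap from the HOMO of partner A to the LUMO of partner B at B3LYP-D3(BJ)/def2-SVP, 3.4 eV, is smaller than the gap from the HOMO of partner B to the LUMO of partner A at B3LYP-D3(BJ)/def2-SVP, 6.2 eV. Counting charge, partner A has given up 0.22 e of charge at the transition state, and partner B has taken up 0.22 e of charge at the transition state.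

Next comes the price of reshaping the two molecules. The electronic distortion energy of partner B at B3LYP-D3(BJ)/def2-SVP in the gas phase, 4.8 kcal/mol, is smaller than that of partner A, 8.5 kcal/mol. Against that price we set an electronic interaction energy of -17.4 kcal/mol between the two distorted partners at the transition state at B3LYP-D3(BJ)/def2-SVP in the gas phase.

For the step as a whole, the board now gets a reaction energy of -96.3 kcal/mol in electronic energy between the separate, relaxed molecules of the two sides at ωB97M-V/def2-TZVP//B3LYP-D3(BJ)/def2-SVP in the gas phase.

That leaves the height of the climb, which we write down in two forms. The calculation gives a barrier of 5.2 kcal/mol in electronic energy above the complex of the two partners at ωB97M-V/def2-TZVP//B3LYP-D3(BJ)/def2-SVP in the gas phase. Beside it we write a barrier of 0.4 kcal/mol in electronic energy above the separated molecules at ωB97M-V/def2-TZVP//B3LYP-D3(BJ)/def2-SVP in the gas phase. The blind forecast of 7.0 kcal/mol for the barrier in electronic energy above the separated molecules at ωB97M-V/def2-TZVP//B3LYP-D3(BJ)/def2-SVP in the gas phase was 6.6 kcal/mol too high.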